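For the reaction `O1c2c(cc(c(c2OC)C)C(=O)OC)OC[C@H](OC(C)([CH:7]=[CH2:6])C)C1(C)C.C1CCCC([C:5]#[N+:4][O-:1])C1>>[C@@H]1(OC(C)([C@H:7]2[CH2:6][C:5](=[N:4][O:1]2)C2CCCCC2)C)C(C)(C)Oc2c(cc(c(C)c2OC)C(=O)OC)OC1`, how large is the barrier, and how long are C6-C5 and C7-O1 at the saddle?

The forecaster thought that the terminal alkene of the substrate would be essentially unactivated. The quaternary carbon on C7 should offer little electronic help, and its inductive pull should slightly weaken the alkene as an electron donor. Its main effect should fall on C7, where it would hold back O1 of the cyclohexyl nitrile oxide. The forecaster expected C6-C5 to be more advanced than C7-O1 at the saddle point. The forecaster reasoned that the oxygen end would form its bond later, since the carbon end would carry most of the frontier orbital interaction with C6. The forecaster pictured both distances as typical of an early transition state. The forecaster judged the nitrile oxide to be a reactive partner and the new sigma bonds to be strongly favourable. The forecaster expected weak contacts to bind the nitrile oxide to the large substrate ahead of reaction. Part of that binding should be lost at the transition state, which would add to the barrier. The groups around C7 should add a little more.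

This is a cycloaddition of a nitrile oxide to a terminal alkene. As drawn, two bonds form, C6-C5 and C7-O1, while C6-C7 drops to a single bond and C5-N4 drops from a triple to a double bond. The product carries a new five-membered ring holding one nitrogen and one oxygen.

Both geometries and energies are those of OrbMol v2, a neural network potential. The potential imitates ωB97M-V/def2-TZVPD. A small network trained on related steps at the potential's target DFT level corrected both geometries and energies. Throughout, barriers start from the complex of both partners, as gas-phase electronic energy.

What energy separates the two sides of the step? The calculation reports a reaction energy that comes to -44.7 kcal/mol between the path's two minima. How high is the climb to the transition state? This step has a barrier of 19.0 kcal/mol. The blind forecast of 16.0 kcal/mol for the barrier turned out 3.0 kcal/mol too low. The barrier counts from one conformer and arrangement of the partners, and a lower one may exist.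

Now the bonds at the saddle point. The charges and the Wiberg bond orders were taken from GFN2-xTB. Of the bonds present in the reactants, the saddle point shows a bond order of 1.68 for C6-C7 at the saddle, a bond order of 2.11 for C5-N4 and a bond order of 1.36 for N4-O1. The two new bonds show a bond order of 0.28 for C6-C5 and a bond order of 0.20 for C7-O1.

The optimised product has C6-C5 measuring 1.50 Å at the path's product end and a C7-O1 distance of 1.44 Å at the product end.

And the distances at the saddle point? For the new carbon-carbon bond, the optimised structure shows C6-C5 measuring 2.17 Å at the saddle point. The guess of 2.20 Å for C6-C5 lay 0.03 Å too long. The transition state also has C7-O1 measuring 2.25 Å at the saddle. The forecast of 2.42 Å for C7-O1 ended up 0.17 Å too long.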